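`[N-:7]=[N+:6]=[O:5].CC(C)O[CH:8]=[C:1](C)C`

The ring in which the bonds change has five atoms: O5, N6 and N7 from nitrous oxide, C8 and C1 from the alkene. The reaction as drawn is `[N-:7]=[N+:6]=[O:5].CC(C)O[CH:8]=[C:1](C)C>>CC(C)O[C@H:8]1[O:5][N:6]=[N:7][C:1]1(C)C`. The step drawn here, read from left to right, is a 1,3-dipolar cycloaddition of nitrous oxide to an alkene.

Read the two reactants atom by atom. In `[N-:7]=[N+:6]=[O:5]` the chain runs from the terminal oxygen O5 over the central N6, which bears the positive charge, to the terminal N7, which bears the negative charge. In `CC(C)O[CH:8]=[C:1](C)C` the double bond joins C8 and C1. C8 carries one hydrogen and the oxygen of the isopropoxy group; C1 carries two methyl groups. The drawing joins the ends: O5 to C8 and N7 to C1. Two bonds form, O5-C8 and N7-C1. C8-C1 drops to a single bond, and so does O5-N6. In `CC(C)O[C@H:8]1[O:5][N:6]=[N:7][C:1]1(C)C` the atoms O5, N6, N7, C1 and C8 form one ring, with a double bond between N6 and N7. There O5 is bonded to N6 and C8, and N7 to N6 and C1, while C1 and C8 remain bonded to each other. The ring carbon C8 then bears two oxygens, O5 and the isopropoxy oxygen.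

Now the calculation. Energies are given in electronic energy at B3LYP-D3(BJ)/def2-SVP in the gas phase and a barrier is counted from the complex of the two partners, unless something else is named. Charges are IAO charges and bond orders are Wiberg bond orders in the IAO basis. Following the path from the reactant end, the pairs to look at are O5 with C8 and N7 with C1: once 24% of the stretch of the path in which the bonds change lies behind, the electronic energy at B3LYP-D3(BJ)/def2-SVP in the gas phase has come to 23.4 kcal/mol above the complex of the two partners; O5-C8 measures 2.36 Å (bond order 0.14), N7-C1 measures 2.17 Å (0.25).

Where does the transition state lie? The transition state is reached at 39% of the stretch of the path in which the bonds change. The calculation finds there a barrier that comes to 25.3 kcal/mol in electronic energy above the complex of the two partners at B3LYP-D3(BJ)/def2-SVP in the gas phase. Beside it stands a barrier that comes to 30.0 kcal/mol in electronic energy above the complex of the two partners at ωB97M-V/def2-TZVP//B3LYP-D3(BJ)/def2-SVP in the gas phase.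

How far have the bond changes come at that point? Judged by how far the bond changes have come at the transition state, 36% on average (under 40% early, over 60% late), the transition state is early; the per cent of the stretch says where it lies on the way, which is another measure.

Do O5-C8 and N7-C1 change together, or one after the other? Along the path O5-C8 lags behind N7-C1. N7-C1 has made half of its change by 41% of the stretch of the path in which the bonds change, and O5-C8 has made half of its change by 63% of that stretch. Along the path the bonds change in one stage.

Which of the two new bonds has come further at the transition state? N7-C1 is further along than O5-C8 at the transition state.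

The atoms to look at now are again O5, C8, N7 and C1: once 100% of the stretch of the path in which the bonds change lies behind, the electronic energy at B3LYP-D3(BJ)/def2-SVP in the gas phase has come to 3.0 kcal/mol below the complex of the two partners; O5-C8 measures 1.53 Å (bond order 0.83), N7-C1 measures 1.50 Å (0.93).

At 100% of that stretch the path is not yet at its end: the energy there lies 3.7 kcal/mol above the minimum at the product end of the path. For the step the calculation gives a reaction energy of -6.7 kcal/mol in electronic energy between the minima at the two ends of the path at B3LYP-D3(BJ)/def2-SVP in the gas phase. B3LYP-D3(BJ)/def2-SVP puts this step's reaction energy too high: on the same geometries ωB97M-V/def2-TZVP gives -14.1 kcal/mol.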